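The forecaster had the two drawn molecules, the product, the list of bonds that change and the method to be used; it had no geometry and no energy. To name the players, partner A is `[O-:8][N+:3]#[C:4]c1cccc(F)c1`, which bears N3, C4 and O8, and partner B is `C/[CH:1]=[CH:5]/C=O`, which bears C1 and C5. In partner A the carbon C4 hangs on the fluorinated aryl ring and carries a formal triple bond to N3, which bears a plus charge and is tied to the negatively charged O8. In partner B the double bond C5-C1 has the aldehyde group on C5 and the methyl group on C1. The product is a ring of five atoms as drawn. C4-C5 forms and O8-C1 forms in the same step. On paper the triple bond of C4-N3 drops to a double bond, and C5-C1 drops to a single bond. The reacting atoms close a ring of five at the saddle point, and the enal is s-trans.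

From this the forecaster reasoned that the carbon-carbon contact should be the tighter of the two new contacts. It argued, probably mistakenly, that this pairing would carry the main orbital interaction with an alkene made electron-poor by the aldehyde, though donation into such an alkene runs mainly from O8 to C1. The oxygen end was wrongly thought to be the weaker nucleophile, when it is the more nucleophilic end of a nitrile oxide, and the forecaster pictured the methyl-bearing carbon as somewhat shielded and, also wrongly, as richer in electrons, when it is the enal's electron-poor β carbon. On the forecaster's premises, the carbon-oxygen contact should be clearly the longer one. On the barrier, the forecaster thought the remote fluorine would change next to nothing. It reasoned that the aldehyde would help the alkene along and that the methyl group would hold it back slightly. A moderate climb was expected for a gas-phase electronic energy with this kind of functional. With long new contacts and an enal still looking like the free molecule, the forecaster judged that the transition state would be early.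

Now to the optimised saddle point, starting with the carbon-carbon contact. The structure has a C4-C5 distance of 2.24 Å at the transition state. For that bond, the forecast of 2.20 Å for C4-C5 was 0.04 Å too short, which counts as a hit. The other end of the ring shows an O8-C1 distance of 2.18 Å. The forecast of 2.50 Å for O8-C1 was 0.32 Å too long.

How far along are the two bonds in electronic terms? A word on definitions: the charges are IAO charges and the bond orders are of Wiberg's kind, in the IAO basis, at B3LYP-D3(BJ)/def2-SVP. By this measure, the bond order of C4-C5 at the transition state, 0.28, and that of O8-C1, 0.27, are about the same. Counted against the finished ring, the two forming bonds have made 29% of their change in bond order on average at the transition state. On the position of the saddle point, the blind forecast that the transition state would be early holds: the transition state is early.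

What is left is the height of the climb. As a convention, what follows is electronic energy at M06-2X/def2-TZVP on geometries from B3LYP-D3(BJ)/def2-SVP in the gas phase wherever nothing else is named, with each barrier counted from the separated molecules. It helps to look at where the cost arises at the level of the geometry: the 20.2 kcal/mol of electronic energy to distort partner A, the 5.8 kcal/mol of electronic energy to distort partner B and the electronic interaction energy of -20.4 kcal/mol between them add up to the barrier of 5.6 kcal/mol in electronic energy above the separated molecules at B3LYP-D3(BJ)/def2-SVP in the gas phase. Between the two bending costs, the electronic distortion energy of partner B at B3LYP-D3(BJ)/def2-SVP in the gas phase, 5.8 kcal/mol, is smaller than that of partner A, 20.2 kcal/mol. The product side of the reaction lies at a -42.5 kcal/mol reaction energy in electronic energy between the separate, relaxed molecules of the two sides at M06-2X/def2-TZVP//B3LYP-D3(BJ)/def2-SVP in the gas phase. With the energy refined on the same geometry, the calculation arrives at a barrier of 13.7 kcal/mol in electronic energy above the separated molecules at M06-2X/def2-TZVP//B3LYP-D3(BJ)/def2-SVP in the gas phase. Against this number, the blind forecast of 12.5 kcal/mol for the barrier in electronic energy above the separated molecules at M06-2X/def2-TZVP//B3LYP-D3(BJ)/def2-SVP in the gas phase was 1.2 kcal/mol too low, which counts as a hit.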